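`C=C/[CH:4]=[N+:2](\C)[CH2-:3].C[C:5]#[CH:1]`

The bonds change in a ring of five atoms: C4, N2 and C3 from one partner, C5 and C1 from the other. The three-atom partner is `C=C/[CH:4]=[N+:2](\C)[CH2-:3]`. In it N2 carries a methyl group and the formal positive charge, C3 is a methylene end with the formal negative charge, and C4 is doubly bonded to N2 and bears a vinyl group. The two-atom partner is `C[C:5]#[CH:1]`, whose C5 carries a methyl group while C1 carries a hydrogen.

The product is `C=C[C@H:4]1[N:2](C)[CH2:3][C:5](C)=[CH:1]1`. Reading one drawing against the other gives the list of changes. C4-C1 forms and C3-C5 forms, and these two new bonds close the ring. C4-N2 drops to a single bond, and the triple bond C1-C5 is drawn as a double bond in the product. The vinyl group on C4 and both methyl groups are carried through unchanged, and the formal charges on N2 and C3 are gone.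

Three questions are open. Where do the atoms stand at the start of the stretch in which the bonds change, and what is the energy there? Where on that stretch does the transition state lie, and how high is it? And how do the two new bonds compare at that point?

Two conventions are needed for the walk along the path. For the energies, barriers are counted from the complex of the two partners; unless something else is named they are given in electronic energy, in the gas phase, at B3LYP-D3(BJ)/def2-SVP. For the bonds, by bond order is meant the Wiberg bond order in the IAO basis, by charge the IAO charge.

The place to look at the reactant end is the pair of gaps between the partners, one from C4 to C1 and one from C3 to C5. The calculation finds that at 3% of the stretch of the path in which the bonds change the electronic energy at B3LYP-D3(BJ)/def2-SVP in the gas phase is 2.7 kcal/mol above the complex of the two partners, with C4-C1 at 2.69 Å (bond order 0.07), C3-C5 at 2.74 Å (0.07).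

Is there any halt on the way from here to the product? According to the computed profile, the path runs in one stage.

The next thing to look for is the top of the profile, again with an eye on the same two gaps and on what bond order has built up across each. In the calculation, at 28% of the stretch of the path in which the bonds change the electronic energy at B3LYP-D3(BJ)/def2-SVP in the gas phase is 5.8 kcal/mol above the complex of the two partners, with C4-C1 at 2.44 Å (bond order 0.21), C3-C5 at 2.39 Å (0.24).

Is this point the saddle point itself? It is: the transition state comes at 28% of the stretch of the path in which the bonds change. Measured against the whole set of changes in the ring, judged by how far the bond changes have come, the transition state is early.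

Which of the two new bonds has come further there? On this count, C3-C5 and C4-C1 are about equally far along at the transition state.

What remains is the height of the climb. The path's own top corresponds to a barrier of 5.8 kcal/mol in electronic energy above the complex of the two partners at B3LYP-D3(BJ)/def2-SVP in the gas phase. Energies taken on the same geometries with the second method yield a barrier of 6.5 kcal/mol in electronic energy above the complex of the two partners at ωB97M-V/def2-TZVP//B3LYP-D3(BJ)/def2-SVP in the gas phase.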